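In `COC(=O)[CH:2]=[N+:7]=[N-:9].Fc1cc(F)cc(C[C:3]#[CH:4])c1>>COC(=O)[C@@H:2]1[N:7]=[N:9][C:3](Cc2cc(F)cc(F)c2)=[CH:4]1`, an ester group sits directly on C2, the carbon end of the diazo unit, and C2 also keeps one hydrogen. On the other molecule, C3 of the triple bond carries a methylene group linked to a ring with two fluorines, while C4 carries a hydrogen. Partner A is `COC(=O)[CH:2]=[N+:7]=[N-:9]`, which bears C2, N7 and N9, and partner B is `[CH:4]#[C:3]Cc1cc(F)cc(F)c1`, which bears C3 and C4.

The step drawn here, read from left to right, is a 1,3-dipolar cycloaddition of a diazo compound to an alkyne.

At the bench I read the drawing like this: two new bonds have to form, C2-C4 on one side and N9-C3 on the other. C2-N7 drops to a single bond, and the triple bond C4-C3 drops to a double bond. The product is a five-membered ring made of C2, N7, N9, C3 and C4, with the ester group on C2 and the methylene group on C3.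

The forecaster reasoned that the main orbital overlap would concentrate on the carbon end of the dipole. It expected C2-C4 to be further along than N9-C3 at the transition state. The forecaster guessed a distance for each of these two bonds, with the carbon-carbon one the shorter. The forecaster judged partner B a sluggish reaction partner. The forecaster assumed that a weakly bound complex would have to be partly disrupted on the way up. From these two points it guessed a figure for the barrier.

Now to the transition state itself, where the reacting atoms form a ring of five atoms and the ester group on C2 is s-trans. The optimised structure has C2-C4 at 2.19 Å and N9-C3 at 2.26 Å at the transition state. The forecast of 2.25 Å for C2-C4 proved 0.06 Å too long, which counts as a hit. The forecast of 2.65 Å for N9-C3 proved 0.39 Å too long. The finished ring has C2-C4 at 1.49 Å at the product end of the path and N9-C3 at 1.44 Å.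

How far has each bond come? Charges are IAO charges and bond orders are Wiberg bond orders in the IAO basis, at B3LYP-D3(BJ)/def2-SVP. The bond order of C2-C4 at the transition state, 0.33, and that of N9-C3, 0.28, are about the same. C2-C4 has made 32% of its change in bond order at the transition state, and N9-C3 has made 26% of its change in bond order. The blind forecast that C2-C4 would be further along than N9-C3 at the transition state has the numbers leaning in its favour: they put C2-C4 ahead, though not by enough on every measure for a firm call. Among the bonds present from the start, the saddle point has a bond order of 1.25 for C2-N7 at the transition state, a bond order of 2.52 for C4-C3 and a bond order of 2.29 for N7-N9. The two forming bonds have made 29% of their change in bond order on average, and the saddle point is early. The path has a single stage.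

How high is the climb? Energies are given in enthalpy at ωB97M-V/def2-TZVP//B3LYP-D3(BJ)/def2-SVP in the gas phase and a barrier is counted from the complex of the two partners, unless something else is named. The calculation gives a 22.9 kcal/mol barrier in enthalpy above the complex of the two partners at ωB97M-V/def2-TZVP//B3LYP-D3(BJ)/def2-SVP in the gas phase. On the height itself, the blind forecast of 17.0 kcal/mol for the barrier in enthalpy above the complex of the two partners at ωB97M-V/def2-TZVP//B3LYP-D3(BJ)/def2-SVP in the gas phase proved 5.9 kcal/mol too low.

What does it cost to bend each partner into shape? The electronic distortion energy of partner A at B3LYP-D3(BJ)/def2-SVP in the gas phase, 21.9 kcal/mol, is larger than that of partner B, 9.9 kcal/mol. The 21.9 kcal/mol of electronic energy to distort partner A, the 9.9 kcal/mol of electronic energy to distort partner B and the electronic interaction energy of -19.5 kcal/mol between them add up to the barrier of 12.3 kcal/mol in electronic energy above the separated molecules at B3LYP-D3(BJ)/def2-SVP in the gas phase.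

Where does the step end? The path closes with a reaction energy of -41.4 kcal/mol in enthalpy between the minima at the two ends of the path at ωB97M-V/def2-TZVP//B3LYP-D3(BJ)/def2-SVP in the gas phase.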